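`CC[C@:9](CC(F)(F)F)([CH2:1]C)[S@@:8](C)=[O:4]`

Start with the carbon C9: it carries an ethyl group, a trifluoroethyl group, the sulfur S8 with its methyl group and its oxygen O4, and C1, the methylene carbon of a second ethyl group. C1 holds the hydrogen H1, and O4 is the oxygen that receives it. The whole change is `CC[C@:9](CC(F)(F)F)([CH2:1]C)[S@@:8](C)=[O:4]>>CC/[C:9](CC(F)(F)F)=[CH:1]/C.C[S:8][OH:4]`.

As drawn, from left to right, this step is a sulfoxide syn elimination.

Reading the two sides against each other, the H1-O4 bond forms and the H1-C1 bond breaks. The C9-S8 bond breaks as well, C1-C9 rises to a double bond, and S8-O4 drops to a single bond. One product is the alkene `C/[CH:1]=[C:9](/CC)CC(F)(F)F`. The other is `C[S:8][OH:4]`, where S8 keeps its methyl group and O4 now carries the former H1.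

The saddle point and the minima on both sides were optimised at B3LYP-D3(BJ)/def2-SVP, and every other level here is a single point on those geometries. How high is the barrier at the starting level? How far does the number differ when only the basis set changes, when only the functional changes, and when both change? What reaction energy goes with each level?

The level is B3LYP-D3(BJ)/def2-SVP in the gas phase, the energies are given in electronic energy and a barrier is counted from the reactant at its lowest located minimum, unless something else is named.

Begin with the two levels that change only the basis set. Set against B3LYP-D3(BJ)/def2-SVP, B3LYP-D3(BJ)/6-31G(d)//B3LYP-D3(BJ)/def2-SVP raises the barrier, counted from the reactant at its lowest located minimum, by 2.8 kcal/mol; both barriers are in electronic energy in the gas phase. For the second basis set, set against B3LYP-D3(BJ)/def2-SVP, B3LYP-D3(BJ)/def2-TZVP//B3LYP-D3(BJ)/def2-SVP raises the barrier, counted from the reactant at its lowest located minimum, by 5.1 kcal/mol; both barriers are in electronic energy in the gas phase.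

Now the basis set stays as it was and the functional changes. Set against B3LYP-D3(BJ)/def2-SVP, PBE0-D3(BJ)/def2-SVP//B3LYP-D3(BJ)/def2-SVP raises the barrier, counted from the reactant at its lowest located minimum, by 2.5 kcal/mol; both barriers are in electronic energy in the gas phase. With another functional on that basis set, set against B3LYP-D3(BJ)/def2-SVP, ωB97X-D/def2-SVP//B3LYP-D3(BJ)/def2-SVP raises the barrier, counted from the reactant at its lowest located minimum, by 5.5 kcal/mol; both barriers are in electronic energy in the gas phase.

The last level changes both functional and basis set. Set against B3LYP-D3(BJ)/def2-SVP, M06-2X/def2-TZVP//B3LYP-D3(BJ)/def2-SVP raises the barrier, counted from the reactant at its lowest located minimum, by 10.2 kcal/mol; both barriers are in electronic energy in the gas phase.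

So what does a chemist actually read as the barrier at each level? The starting level has a barrier that comes to 21.5 kcal/mol in electronic energy above the reactant at its lowest located minimum at B3LYP-D3(BJ)/def2-SVP in the gas phase. The first change of basis set gives a barrier that comes to 24.3 kcal/mol in electronic energy above the reactant at its lowest located minimum at B3LYP-D3(BJ)/6-31G(d)//B3LYP-D3(BJ)/def2-SVP in the gas phase. The second gives a barrier that comes to 26.6 kcal/mol in electronic energy above the reactant at its lowest located minimum at B3LYP-D3(BJ)/def2-TZVP//B3LYP-D3(BJ)/def2-SVP in the gas phase. Among the changes of functional, the first brings a barrier that comes to 24.0 kcal/mol in electronic energy above the reactant at its lowest located minimum at PBE0-D3(BJ)/def2-SVP//B3LYP-D3(BJ)/def2-SVP in the gas phase. The second brings a barrier that comes to 27.0 kcal/mol in electronic energy above the reactant at its lowest located minimum at ωB97X-D/def2-SVP//B3LYP-D3(BJ)/def2-SVP in the gas phase. The level that changes both comes out with a barrier that comes to 31.7 kcal/mol in electronic energy above the reactant at its lowest located minimum at M06-2X/def2-TZVP//B3LYP-D3(BJ)/def2-SVP in the gas phase.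

Now the balance between the sulfoxide and its two products, level by level. The starting level has a reaction energy of 9.0 kcal/mol in electronic energy between the separate, relaxed molecules of the two sides at B3LYP-D3(BJ)/def2-SVP in the gas phase. The two changes of basis set bring a reaction energy of 11.5 kcal/mol in electronic energy between the separate, relaxed molecules of the two sides at B3LYP-D3(BJ)/6-31G(d)//B3LYP-D3(BJ)/def2-SVP in the gas phase and a reaction energy of 11.1 kcal/mol in electronic energy between the separate, relaxed molecules of the two sides at B3LYP-D3(BJ)/def2-TZVP//B3LYP-D3(BJ)/def2-SVP in the gas phase. The two changes of functional bring a reaction energy of 12.9 kcal/mol in electronic energy between the separate, relaxed molecules of the two sides at PBE0-D3(BJ)/def2-SVP//B3LYP-D3(BJ)/def2-SVP in the gas phase and a reaction energy of 8.5 kcal/mol in electronic energy between the separate, relaxed molecules of the two sides at ωB97X-D/def2-SVP//B3LYP-D3(BJ)/def2-SVP in the gas phase. The level that changes both comes out with a reaction energy of 11.0 kcal/mol in electronic energy between the separate, relaxed molecules of the two sides at M06-2X/def2-TZVP//B3LYP-D3(BJ)/def2-SVP in the gas phase.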